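What did the forecaster have to go on? It had the two drawn structures, `C=[C:5](N)/[C:4]([NH2:8])=[CH:3]/C(N)=O` and `C=[C:5](N)[CH:3]([C-:4]=[NH2+:8])C(N)=O`, the list of bonds that change, and the method that was to be applied. It had no length, no energy and no frequency. From the drawings alone anyone can follow the step. C5 bears an amino group and a terminal methylene, and in the reactant it is bonded to C4. In the product it sits on C3, the neighbouring carbon that also bears the amide group. C5-C3 forms and C4-C5 breaks. C4 is left with a formal negative charge beside N8, which is drawn with a formal positive charge. With labels the step is written `C=[C:5](N)/[C:4](=[CH:3]/C(N)=O)[NH2:8]>>C=[C:5](N)[CH:3](C(N)=O)[C-:4]=[NH2+:8]`.

How did the forecast proceed from there? The forecaster reasoned that a conjugated chain would be given up for a divalent carbon. It thought that the product should therefore lie high above the reactant. The forecaster argued that the amide on C3 would lose its conjugation and that this would add to the cost. For a step of that kind it expected a transition state close to the product in character. The new bond should then be nearly made and the old bond clearly stretched, with C5 expected to bridge C3 and C4. The forecaster assumed that the amino group on C4 would give the reverse step a barrier of its own. That reverse barrier should pull the saddle point somewhat back from the product. The forecaster pictured the forward barrier as the reaction energy with that reverse barrier on top.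

What has to be known before anything else? Whether there is one saddle point of the right kind. The optimised structure has a single imaginary frequency of 583i cm-1, and the path runs in one stage.

Where does C5 stand between its two partners? For the new bond the saddle point shows C5-C3 at 1.82 Å at the transition state, against C5-C3 at 1.53 Å at the product end of the path. On this length, the blind forecast of 1.70 Å for C5-C3 at the transition state was 0.12 Å too short, which counts as a hit. The old bond has to be asked about in the same way. The geometry has C4-C5 at 1.49 Å at the reactant end of the path and C4-C5 at 1.77 Å at the transition state. The forecast of 2.05 Å for C4-C5 was 0.28 Å too long.

Lengths say where the atoms are; how much bonding is left is a separate question, and it needs a definition: bond orders are Wiberg bond orders in the IAO basis and charges are IAO charges, at B3LYP-D3(BJ)/def2-SVP. The analysis yields a bond order of 0.53 for C5-C3 at the transition state and a bond order of 0.57 for C4-C5. The two bonds outside this exchange carry a bond order of 1.34 for C4-N8 and a bond order of 1.27 for C4-C3. How far along is each change? C5-C3 stands at 55% of its change in bond order, and C4-C5 stands at 46% of its change in bond order. For the pair, the two forming and breaking bonds have made 50% of their change in bond order on average. As to the place of the saddle point on the path, the blind forecast that the transition state would be late does not hold: the transition state is central.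

Does charge move as C5 migrates? On the carbon that is left there is C4 with a charge of 0.16 e at the reactant end of the path and C4 with a charge of -0.09 e at the transition state. The receiving carbon is C3 with a charge of -0.33 e at the reactant end of the path and C3 with a charge of -0.17 e at the transition state.

Only the heights remain, and a height means nothing until its convention is fixed: unless something else is named, an energy here is an electronic energy at ωB97M-V/def2-TZVP on geometries from B3LYP-D3(BJ)/def2-SVP in the gas phase, and a barrier is counted from the minimum at the reactant end of the path. What separates the two minima? The calculation finds a reaction energy of 41.9 kcal/mol in electronic energy between the minima at the two ends of the path at ωB97M-V/def2-TZVP//B3LYP-D3(BJ)/def2-SVP in the gas phase. And how high is the climb to the saddle point? It comes out as an 81.6 kcal/mol barrier in electronic energy above the minimum at the reactant end of the path at ωB97M-V/def2-TZVP//B3LYP-D3(BJ)/def2-SVP in the gas phase. Against that figure, the blind forecast of 58.0 kcal/mol for the barrier in electronic energy above the minimum at the reactant end of the path at ωB97M-V/def2-TZVP//B3LYP-D3(BJ)/def2-SVP in the gas phase was 23.6 kcal/mol too low.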